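`C[C:3]#[N+:1][O-:8].CCN(C)[C:5]#[N:9]`

The bonds of this step change in a ring of five reacting atoms at the saddle point, C3, N1, O8, C5 and N9, and the reaction as drawn is `C[C:3]#[N+:1][O-:8].CCN(C)[C:5]#[N:9]>>CCN(C)[c:5]1[o:8][n:1][c:3](C)[n:9]1`. As drawn, from left to right, this step is a 1,3-dipolar cycloaddition of a nitrile oxide to a nitrile. One molecule, `C[C:3]#[N+:1][O-:8]`, is the nitrile oxide: a chain of four heavy atoms in which a methyl group stands on C3, C3 is triple-bonded to N1, and N1 is singly bonded to O8. N1 carries the formal positive charge and O8 the formal negative charge. The other molecule, `CCN(C)[C:5]#[N:9]`, is the nitrile: C5 is triple-bonded to N9, and N9 has no further substituent. C5 also bears an unlabelled amino nitrogen, which carries one ethyl group and one methyl group. That nitrogen and its two groups stand outside the list of changing bonds, as does the methyl group on C3. Two bonds form: C3-N9 joins the carbon end of the nitrile oxide to the nitrogen end of the nitrile, and O8-C5 joins the oxygen end of the nitrile oxide to the carbon end of the nitrile. No bond breaks as drawn and no hydrogen moves, so all ten heavy atoms of the two molecules appear in one product. C3-N1 and N9-C5, the two triple bonds on the left, are triple no longer on the right. N1-O8 remains a link between those two atoms. The product, `CCN(C)[c:5]1[n:9][c:3](C)[n:1][o:8]1`, is new in its five-membered ring of two carbons, two nitrogens and one oxygen, and it carries no formal charges. C3 now bears N1, N9 and the methyl group; C5 bears O8, N9 and the amino nitrogen with its ethyl and methyl groups. Both barriers count from the separated molecules, at B3LYP-D3(BJ)/def2-SVP in the gas phase, with geometries and harmonic frequencies of that level; in this class two molecules meet at the saddle point. The energy that vibrations keep at absolute zero, the zero-point energy, differs between starting point and saddle point: that difference is added. In electronic energy 8.2 kcal/mol, with zero-point energy 9.0 kcal/mol: this reaction's correction comes to +0.8 kcal/mol. In the 56 reactions counted for this class the median correction is +0.7 kcal/mol, four in five from +0.4 kcal/mol to +1.2 kcal/mol. What to try on a further reaction of the class: add 0.7 kcal/mol, allow a margin of 0.5 kcal/mol; at least four cases in five stayed inside that. Here: 8.2 kcal/mol plus 0.7 kcal/mol makes 8.9 kcal/mol, against 9.0 kcal/mol computed: 0.1 kcal/mol apart, inside the margin.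

How often such an estimate holds was counted on some computed cases of the class; for further cases it may hold less often.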